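`FC(F)(F)[C:4]#[N+:8][O-:6].COC[C:5]#[N:7]>>COC[c:5]1[o:6][n:8][c:4](C(F)(F)F)[n:7]1`

`C=C[C:4]#[N+:8][O-:6].COC[C:5]#[N:7]>>C=C[c:4]1[n:8][o:6][c:5](COC)[n:7]1`

Read from left to right, both reactions drawn here are of one class: each is a 1,3-dipolar cycloaddition of a nitrile oxide to a cyano group.

Both members use the same nitrile, a short chain with a methoxymethyl group on C5 and a triple bond from C5 to N7. Both also use a nitrile oxide, the three-atom unit C4, N8 and O6, with a triple bond between C4 and N8, a formal plus charge on N8 and a formal minus charge on O6. In each reaction the ends of that unit meet the ends of the cyano group: two bonds form, C4-N7 and O6-C5, and no bond is drawn as breaking. The triple bonds C4-N8 and N7-C5 end up as ring bonds, and O6 stays joined to N8. One group is changed: the trifluoromethyl member carries a trifluoromethyl group on C4, the vinyl member a vinyl group on C4. That group sits directly on a reacting atom, one that takes a new bond. The methoxymethyl group stays on C5 in both. Each product is a neutral five-membered ring of two carbons, two nitrogens and one oxygen, running C4, N8, O6, C5, N7.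

Which barrier is the lower is said only for gaps over 1.0 kcal/mol; for either member a barrier is the height above the separated molecules; electronic energy and the gas phase hold for every barrier here; the energies at both levels rest on the geometries optimised at B3LYP-D3(BJ)/def2-SVP.

The barriers at B3LYP-D3(BJ)/def2-SVP are 8.9 kcal/mol for the trifluoromethyl member and 7.3 kcal/mol for the vinyl member; the gap is 1.6 kcal/mol, and the lower barrier is the vinyl member's.

At ωB97M-V/def2-TZVP the barrier is 12.0 kcal/mol for the trifluoromethyl member and 10.6 kcal/mol for the vinyl member; between the two lies a gap of 1.4 kcal/mol, the vinyl member being the lower.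

The barriers move by +3.1 kcal/mol for the trifluoromethyl member and by +3.3 kcal/mol for the vinyl member between B3LYP-D3(BJ)/def2-SVP and ωB97M-V/def2-TZVP; the gap between the two, counted as the vinyl member's barrier less the trifluoromethyl member's, changes from -1.6 kcal/mol to -1.4 kcal/mol, by 0.2 kcal/mol.

For the 60 pairs counted in this class, which 45 reactions make up, a single barrier moves by a median of 3.9 kcal/mol, the gap of a pair by a median of 0.3 kcal/mol, signs left aside; eight of ten gaps keep within 0.6 kcal/mol; counted over the 44 pairs whose gap is called at B3LYP-D3(BJ)/def2-SVP: the same order at ωB97M-V/def2-TZVP in 40, the other order in none, too close to call in 4; this pair is among those counted.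

When a further pair of the class is taken up, carry the gap over from B3LYP-D3(BJ)/def2-SVP to ωB97M-V/def2-TZVP unchanged and allow 0.6 kcal/mol, which covers eight cases of ten; against a gap's 0.3 kcal/mol, a barrier's own median move is 3.9 kcal/mol: twice as much or more; what is counted is how the change of level carries through a pair, not the error of either level.

This pair's own move of the gap, 0.2 kcal/mol, lies within the 0.6 kcal/mol of eight in ten; the order of the two holds, with the vinyl member the lower at B3LYP-D3(BJ)/def2-SVP as at ωB97M-V/def2-TZVP.

How often such an estimate holds was counted on some computed cases of the class; for further cases it may hold less often.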